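I begin at the reactant end of the path, with the two molecules as drawn. The reaction is `C[N-:1][N+:7]#[C:5]C(F)(F)F.CC(C)(C)[CH:8]=[CH2:4]>>CC(C)(C)[C@@H:8]1[N:1](C)[N:7]=[C:5](C(F)(F)F)[CH2:4]1`. The step drawn here, read from left to right, is a 1,3-dipolar cycloaddition of a nitrile imine to an alkene.

On the left I take `C[N-:1][N+:7]#[C:5]C(F)(F)F`. N1 carries the methyl group and the negative formal charge. N7 carries the positive formal charge. C5 is joined to N7 by a triple bond and bears the trifluoromethyl group. Its partner is `[CH2:4]=[CH:8]C(C)(C)C`. C8 bears the tert-butyl group. C4 is the methylene end, joined to C8 by a double bond. Each molecule offers two ends: N1 and C5 on one, C8 and C4 on the other.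

On the right stands `C[N:1]1[N:7]=[C:5](C(F)(F)F)[CH2:4][C@@H:8]1C(C)(C)C`. It holds a ring of five atoms: N1, N7, C5, C4 and C8. The drawn product has no formal charges. I count two bonds that form: C5-C4 and N1-C8. So the methylene end goes to the carbon that bears the trifluoromethyl group, and the carbon with the tert-butyl group goes to the nitrogen with the methyl group. C4-C8 is drawn double on the left and single in the ring. C5-N7 is drawn triple on the left and double in the ring. N1-N7 is drawn single on both sides.

Now I need numbers, and two conventions for them. The bond orders are of Wiberg's kind, in the IAO basis and the charges are IAO charges. Unless something else is named, barriers are counted from the complex of the two partners and given in electronic energy, in the gas phase, at B3LYP-D3(BJ)/def2-SVP.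

How far apart do C5 and C4 stand on the path, and N1 and C8? Once 2% of the stretch of the path in which the bonds change lies behind, the electronic energy at B3LYP-D3(BJ)/def2-SVP in the gas phase has come to 4.2 kcal/mol above the complex of the two partners; C5-C4 measures 2.66 Å (bond order 0.07), N1-C8 measures 2.87 Å (0.05).

How high is the barrier? The calculation finds a 6.5 kcal/mol barrier above the complex of the two partners, in electronic energy at B3LYP-D3(BJ)/def2-SVP in the gas phase. Beside it stands a 9.3 kcal/mol barrier above the complex of the two partners, in electronic energy at ωB97M-V/def2-TZVP//B3LYP-D3(BJ)/def2-SVP in the gas phase.

Where does the transition state lie? The transition state is reached at 26% of the stretch of the path in which the bonds change.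

How far have the bond changes come there? Judged by how far the bond changes have come at the transition state, 20% on average (under 40% early, over 60% late), the transition state is early; the per cent of the stretch says where it lies on the way, which is another measure. The path runs in two stages through a single transition state, with no minimum between them.

At the transition state I return to C5-C4 and N1-C8. Once 26% of the stretch of the path in which the bonds change lies behind, the electronic energy at B3LYP-D3(BJ)/def2-SVP in the gas phase has come to 6.5 kcal/mol above the complex of the two partners; C5-C4 measures 2.28 Å (bond order 0.24), N1-C8 measures 2.65 Å (0.15). From the point at 26% of that stretch the energy has 71.0 kcal/mol yet to fall to the minimum at the product end of the path. The calculation gives a reaction energy of -64.5 kcal/mol between the minima at the two ends of the path, in electronic energy at B3LYP-D3(BJ)/def2-SVP in the gas phase.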